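`C/[N+:6]([CH2-:1])=[CH:9]/[C:8](C)=O.C[C:10]#[C:5]C(F)F`

How does the barrier of this ring-forming reaction change when the group on C5 is swapped, and does anything else change along with it?

Let us go slowly and begin with the drawn structures, atom by atom. One reactant is common to all four members: `C/[N+:6]([CH2-:1])=[CH:9]/[C:8](C)=O`. Its nitrogen, N6, carries a methyl group and is bonded to two carbons that matter here. One is the methylene end C1, which as drawn holds the negative formal charge, while N6 holds the positive one. The other is C9, which carries one hydrogen and an acetyl group, joined through its carbonyl carbon C8. So both ends of this reactant have something to look at: C1 bears only hydrogens beside N6, and C9 bears the carbonyl group.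

The second reactant holds a triple bond between C10 and C5. C10 carries a methyl group in every member. C5 carries the group that varies: a difluoromethyl group in `C[C:10]#[C:5]C(F)F`, an oxazol-2-yl group in `C[C:10]#[C:5]c1ncco1`, a 2-furyl group in `C[C:10]#[C:5]c1ccco1` and a cyanomethyl group in `C[C:10]#[C:5]CC#N`. The change therefore sits directly on a reacting atom, and the methyl side of the triple bond stays as it is.

It helps to sort the four as drawn. In the difluoromethyl and the cyanomethyl member, C5 is joined to a carbon that has single bonds only. In the difluoromethyl member the two fluorine atoms stand on that very carbon, while in the cyanomethyl member that carbon carries the cyano group, which places the nitrile nitrogen one atom further out. In the oxazol-2-yl and the 2-furyl member, C5 is joined to a ring carbon. Those two rings are both five-membered, and each holds one oxygen. The oxazol-2-yl ring holds a nitrogen as well, and its attached carbon stands between that nitrogen and the oxygen. The attached carbon of the 2-furyl ring has the oxygen on one side and a carbon on the other.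

Now the reaction itself, drawn here for the difluoromethyl member: `C/[N+:6]([CH2-:1])=[CH:9]/[C:8](C)=O.C[C:10]#[C:5]C(F)F>>C[N:6]1[CH2:1][C:10](C)=[C:5](C(F)F)[C@@H:9]1[C:8](C)=O`. Two bonds form, C9-C5 and C1-C10. The carbon that bears the varied group thus ends up bonded to C9, and the carbon that bears the methyl group ends up bonded to C1. C5-C10 is drawn as a double bond in the product, and N6-C9 drops from a double to a single bond. Each product holds a new five-membered ring with one nitrogen in it. Every member makes the same two connections, and only the group on C5 differs.

That leaves three open questions. How high is the barrier for each member? What do the two forming distances look like at the transition state? And do the reaction energy and the charges differ from member to member?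

For the energies that come now, the level is ωB97M-V/def2-TZVP//B3LYP-D3(BJ)/def2-SVP in the gas phase, the energies are given in electronic energy and a barrier is counted from the complex of the two partners, unless something else is named. Take the barriers in pairs, with one member from each drawn group in the pair. In the calculation, the barrier in electronic energy above the complex of the two partners at ωB97M-V/def2-TZVP//B3LYP-D3(BJ)/def2-SVP in the gas phase for the oxazol-2-yl member, 13.5 kcal/mol, is higher than that for the difluoromethyl member, 12.3 kcal/mol. For the remaining pair, the barrier in electronic energy above the complex of the two partners at ωB97M-V/def2-TZVP//B3LYP-D3(BJ)/def2-SVP in the gas phase for the cyanomethyl member, 14.6 kcal/mol, is higher than that for the 2-furyl member, 13.3 kcal/mol. Over all four members, the computed values span a range of 2.3 kcal/mol between the lowest and the highest value of the barrier in electronic energy above the complex of the two partners at ωB97M-V/def2-TZVP//B3LYP-D3(BJ)/def2-SVP in the gas phase in the series.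

Next, the geometry of the saddle point. For this part and for the charges further down, the bond orders are of Wiberg's kind, in the IAO basis and the charges are IAO charges, at B3LYP-D3(BJ)/def2-SVP. How far along the path does the saddle point come? Here the transition state is early in all four members.

Now the distances, one bond at a time, beginning with the bond to C9. For this bond, in rising order of the length of C9-C5 at the transition state: the oxazol-2-yl member, 2.49 Å, and the cyanomethyl member, 2.51 Å, and the difluoromethyl member, 2.51 Å, about the same; the 2-furyl member, 2.63 Å. At the methylene end, the optimised structures have C1-C10 measuring 2.32 Å at the transition state of the difluoromethyl member and C1-C10 measuring 2.37 Å at the transition state of the oxazol-2-yl member. The other two have C1-C10 measuring 2.24 Å at the transition state of the 2-furyl member and C1-C10 measuring 2.27 Å at the transition state of the cyanomethyl member.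

Does the C1-C10 distance go along with the barrier in these four members?

Among the four members, in two of the three pairs that differ in both, the lower barrier in electronic energy above the complex of the two partners at ωB97M-V/def2-TZVP//B3LYP-D3(BJ)/def2-SVP in the gas phase goes with the longer C1-C10 distance at the transition state, in the other one with the shorter: the two do not go one way together; in one further pair the barrier differs though that distance does not.

Now the reaction energies, from one end of the path to the other. In the calculation, in rising order of the reaction energy in electronic energy between the minima at the two ends of the path at ωB97M-V/def2-TZVP//B3LYP-D3(BJ)/def2-SVP in the gas phase: the difluoromethyl member, -63.5 kcal/mol, and the oxazol-2-yl member, -63.3 kcal/mol, and the cyanomethyl member, -63.2 kcal/mol, about the same; the 2-furyl member, -60.0 kcal/mol.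

One more quantity remains, the charge on the carbon that carries the varied group. At the saddle point, in rising order of the charge on C5 at the transition state: the difluoromethyl member, -0.14 e, and the oxazol-2-yl member, -0.12 e, about the same; the 2-furyl member, -0.09 e, and the cyanomethyl member, -0.09 e, about the same. Its neighbour across the former triple bond comes next, with -0.03 e on C10 at the transition state of the difluoromethyl member and -0.02 e on C10 at the transition state of the oxazol-2-yl member. The remaining two members have -0.04 e on C10 at the transition state of the 2-furyl member and -0.05 e on C10 at the transition state of the cyanomethyl member.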